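`CC(=O)c1ccc([C:1](=[O:9])[SiH3:7])cc1>>CC(=O)c1ccc([C:1][O:9][SiH3:7])cc1`

`c1coc([C:1](=[O:9])[SiH3:7])n1>>c1coc([C:1][O:9][SiH3:7])n1`

Read from left to right, both reactions drawn here are of one class: each is a 1,2-shift of silicon from carbon to oxygen in an acylsilane.

Common to the 4-acetylphenyl member and the oxazol-2-yl member: each reactant is an acylsilane in which C1 is the carbonyl carbon, double-bonded to O9 and single-bonded to Si7, and Si7 carries three hydrogens. In both, Si7-O9 forms, Si7-C1 breaks, and C1-O9 drops to a single bond. Nothing enters or leaves, and each reactant is an isomer of its product. The one group that is changed is the ring on C1, attached directly to an atom whose bonds change. In the 4-acetylphenyl member that group is a benzene ring with an acetyl group para to the point of attachment; the acetyl carbonyl is drawn alike on both sides. In the oxazol-2-yl member it is a five-membered ring holding one oxygen and one nitrogen, joined through the ring carbon that stands between those two heteroatoms. Neither ring has a bond that forms or breaks. Both products are silyloxy carbenes: C1 as drawn has two bonds, one to O9 and one to the ring carbon, and O9 links C1 to Si7.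

The energies at both levels rest on the geometries optimised at B3LYP-D3(BJ)/def2-SVP; at 1.0 kcal/mol or less a gap counts as too close to call; both members' barriers are counted from the reactant at its lowest located minimum; every barrier below is an electronic energy in the gas phase. The 4-acetylphenyl member comes to a barrier of 35.7 kcal/mol at B3LYP-D3(BJ)/def2-SVP, the oxazol-2-yl member to one of 39.4 kcal/mol, a gap of 3.7 kcal/mol with the 4-acetylphenyl member as the lower. The barriers at ωB97M-V/def2-TZVP are 29.0 kcal/mol for the 4-acetylphenyl member and 33.5 kcal/mol for the oxazol-2-yl member; the 4-acetylphenyl member's is the lower by 4.5 kcal/mol. Set against B3LYP-D3(BJ)/def2-SVP, ωB97M-V/def2-TZVP moves the 4-acetylphenyl member's barrier by -6.7 kcal/mol and the oxazol-2-yl member's by -5.9 kcal/mol; the gap between the two, counted as the oxazol-2-yl member's barrier less the 4-acetylphenyl member's, changes from +3.7 kcal/mol to +4.5 kcal/mol, by 0.8 kcal/mol. Over 98 counted pairs, made of 80 reactions of this class, the same change of level moves a barrier by 6.8 kcal/mol in the median and a pair's gap by 0.5 kcal/mol, sizes without sign; eight of ten gaps move by 1.0 kcal/mol or less; of the 60 pairs whose gap is called at B3LYP-D3(BJ)/def2-SVP, the order is kept at ωB97M-V/def2-TZVP by 54, turned round by none and too close to call for 6; this pair is among those counted. Where a further pair of the class comes in, the gap at B3LYP-D3(BJ)/def2-SVP stands for the gap at ωB97M-V/def2-TZVP, give or take 1.0 kcal/mol in eight cases of ten; a single barrier is another matter: its median move, 6.8 kcal/mol, is at least twice the gap's, 0.5 kcal/mol; what is counted is how the change of level carries through a pair, not the error of either level. With 0.8 kcal/mol, the move of this pair's gap lies within the 1.0 kcal/mol that eight of ten keep; and the order stands: the lower barrier is the 4-acetylphenyl member's at B3LYP-D3(BJ)/def2-SVP and at ωB97M-V/def2-TZVP.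

How often such an estimate holds was counted on some computed cases of the class; for further cases it may hold less often.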